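`O=[C:8]=[CH:7]F.C[C:1](F)=[C:2]=O`

What happens to this ring closure when the fluorine on C7 is replaced by a bromine?

Let us begin with the drawing, and with what each atom carries. The fluoro member is `O=[C:8]=[CH:7]F.C[C:1](F)=[C:2]=O>>C[C@@:1]1(F)[C:8](=O)[C@H:7](F)[C:2]1=O`, and the bromo member is `O=[C:8]=[CH:7]Br.C[C:1](F)=[C:2]=O>>C[C@@:1]1(F)[C:8](=O)[C@H:7](Br)[C:2]1=O`. In `O=[C:8]=[CH:7]F`, C7 carries a hydrogen and the fluorine and is double-bonded to C8, and C8 carries an oxygen. In `C[C:1](F)=[C:2]=O`, C1 carries a methyl group and a fluorine and is double-bonded to C2, and C2 carries the other oxygen. The bromo member has `O=[C:8]=[CH:7]Br` at the place of the first molecule, with bromine on C7, and keeps the same partner. Everything else in the two reactions is identical.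

Now see which bonds are involved. C7-C2 forms and C8-C1 forms, while C7-C8 and C1-C2 each drop to a single bond. The product `C[C@:1]1(F)[C:2](=O)[C@@H:7](F)[C:8]1=O` holds a four-membered ring. The group we are changing therefore sits directly on an atom that gains a bond, and the atom beside it, C8, gains the other new bond.

That leaves several open questions. How high is the barrier in each member? Does the change at C7 reach only the bond at C7, or does it reach C8-C1 as well? And where does each reaction end?

We take the barrier to begin with. The level is ωB97M-V/def2-TZVP//B3LYP-D3(BJ)/def2-SVP in the gas phase and the energies are given in electronic energy, unless something else is named; a barrier is counted from the separated molecules. The calculation finds that from the bromo member to the fluoro member the barrier in electronic energy above the separated molecules at ωB97M-V/def2-TZVP//B3LYP-D3(BJ)/def2-SVP in the gas phase goes down by 2.1 kcal/mol, from 9.3 kcal/mol to 7.2 kcal/mol.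

Next, look at each transition state, one bond at a time. Bond orders are Wiberg bond orders in the IAO basis, at B3LYP-D3(BJ)/def2-SVP. The halogen stands on C7, and the bond to ask about now is C7-C2. How long is it in each member? C7-C2 at the transition state of the fluoro member, 1.97 Å, is longer than that bond at the transition state of the bromo member, 1.91 Å. How far has it come in bond order? The share of its change in bond order that C7-C2 has made at the transition state of the fluoro member, 44%, is smaller than that at the transition state of the bromo member, 50%.

Then we move to the neighbouring atom C8 and its bond, C8-C1. How long is that one? C8-C1 at the transition state of the bromo member, 2.90 Å, is shorter than that bond at the transition state of the fluoro member, 2.95 Å. And how far has it come? The share of its change in bond order that C8-C1 has made at the transition state of the bromo member, 5%, and that at the transition state of the fluoro member, 5%, are about the same.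

Now compare the two new bonds inside each member, because a student should ask this of every ring closure. Which one is further along? C7-C2 is further along than C8-C1 at the transition state of the bromo member, and C7-C2 is further along than C8-C1 at the transition state of the fluoro member. Where on the path does the saddle point stand? In the optimised structures, the transition state is early in both members.

Our last question was where each reaction ends. The reaction energy in electronic energy between the separate, relaxed molecules of the two sides at ωB97M-V/def2-TZVP//B3LYP-D3(BJ)/def2-SVP in the gas phase for the fluoro member, -44.0 kcal/mol, is lower than that for the bromo member, -38.9 kcal/mol.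

One further pair of barriers remains to be set beside the first pair. The barrier in electronic energy above the separated molecules at B3LYP-D3(BJ)/def2-SVP in the gas phase for the bromo member, 4.2 kcal/mol, is higher than that for the fluoro member, 1.9 kcal/mol.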